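The forecaster in this case worked from the drawn structures, the list of bonds that change, the level of theory, the medium and the question put to it. It had no computed number of any kind: no energy, no length and no charge. What lay before it was this reaction: `CC(=O)[N-:7][N+:8](C)=[CH2:9].Fc1cccc([C:4]#[CH:6])c1>>CC(=O)[N:7]1[N:8](C)[CH2:9][C:4](c2cccc(F)c2)=[CH:6]1`. As drawn, from left to right, this step is a 1,3-dipolar cycloaddition of an azomethine imine to an alkyne. Partner A is `[CH2:9]=[N+:8](C)[N-:7]C(C)=O`, which bears N7, N8 and C9, and partner B is `[CH:6]#[C:4]c1cccc(F)c1`, which bears C4 and C6.

The structures can be read directly. In partner A the acetyl group is bonded to N7, which carries the formal negative charge. N8 carries a methyl group and the formal positive charge, and it is double-bonded to the methylene carbon C9. In partner B a triple bond joins the terminal carbon C6 to C4, and C4 carries an aromatic ring with a fluorine meta to the alkyne. The drawn product is a five-membered ring of N7, N8, C9, C4 and C6. Two bonds form, C9-C4 and N7-C6. C9-N8 drops to a single bond, and the double bond of the product lies between C4 and C6.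

From these structures the forecaster reasoned toward a barrier, two lengths and a position on the path. It reasoned that the acetyl group on N7 would spread out the negative charge. It expected a less reactive partner A and so a raised barrier. The forecaster pictured C9-C4 as the longer and less developed of the two forming bonds. The aryl group on C4 should hold that bond back. The unsubstituted terminal carbon C6 should allow a shorter and more advanced N7-C6 bond. The forecaster reasoned that two strong sigma bonds would replace weaker pi bonds. It concluded that the step should be substantially exothermic. It concluded as well that the transition state should come early on the path.

The calculation can now be taken up item by item. Unless something else is named, barriers are counted from the separated molecules and given in electronic energy, in the gas phase, at ωB97M-V/def2-TZVP//B3LYP-D3(BJ)/def2-SVP. The orbitals of the separate partners are the place to begin. For partner A the calculation places the HOMO of partner A at -6.0 eV at B3LYP-D3(BJ)/def2-SVP and the LUMO of partner A at -1.7 eV at B3LYP-D3(BJ)/def2-SVP. Partner B has the HOMO of partner B at -6.7 eV at B3LYP-D3(BJ)/def2-SVP and the LUMO of partner B at -1.3 eV at B3LYP-D3(BJ)/def2-SVP. Pairing these across the two molecules gives two gaps: the gap from the HOMO of partner A to the LUMO of partner B at B3LYP-D3(BJ)/def2-SVP, 4.7 eV, is smaller than the gap from the HOMO of partner B to the LUMO of partner A at B3LYP-D3(BJ)/def2-SVP, 5.0 eV.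

The climb itself can be divided between what each partner pays to change shape and the contact between the two once they are distorted. The 11.8 kcal/mol of electronic energy to distort partner A, the 8.2 kcal/mol of electronic energy to distort partner B and the electronic interaction energy of -12.4 kcal/mol between them add up to the barrier of 7.6 kcal/mol in electronic energy above the separated molecules at B3LYP-D3(BJ)/def2-SVP in the gas phase. Comparing the two partners, the electronic distortion energy of partner B at B3LYP-D3(BJ)/def2-SVP in the gas phase, 8.2 kcal/mol, is smaller than that of partner A, 11.8 kcal/mol. The barrier itself comes out as a barrier of 12.6 kcal/mol at ωB97M-V/def2-TZVP//B3LYP-D3(BJ)/def2-SVP in the gas phase, in electronic energy, above the separated molecules. The blind forecast of 17.0 kcal/mol for the barrier in electronic energy above the separated molecules at ωB97M-V/def2-TZVP//B3LYP-D3(BJ)/def2-SVP in the gas phase proved 4.4 kcal/mol too high. For the step as a whole, the calculation has a -64.3 kcal/mol reaction energy at ωB97M-V/def2-TZVP//B3LYP-D3(BJ)/def2-SVP in the gas phase, in electronic energy, between the separate, relaxed molecules of the two sides.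

The geometry of the saddle point comes next, beginning with the bond at the methylene carbon. The optimised structure has C9-C4 measuring 2.36 Å at the transition state. The forecast of 2.45 Å for C9-C4 proved 0.09 Å too long, which counts as a hit. At the nitrogen end of the forming ring, the structure has N7-C6 measuring 2.15 Å. The forecast of 2.20 Å for N7-C6 proved 0.05 Å too long, which counts as a hit. The product end of the path then has C9-C4 measuring 1.52 Å at the product end of the path and N7-C6 measuring 1.39 Å.

Lengths are one measure of the electronic change, and bond orders and charges are another. Bond orders are Wiberg bond orders in the IAO basis and charges are IAO charges, at B3LYP-D3(BJ)/def2-SVP. The two forming bonds show a C9-C4 bond order of 0.24 at the transition state and an N7-C6 bond order of 0.31. The two bonds already present in the reactants show a C9-N8 bond order of 1.48 and a C4-C6 bond order of 2.48. Charge also passes between the molecules: partner A has given up 0.11 e of charge at the transition state, and partner B has taken up 0.11 e of charge at the transition state. On the nitrogen that forms the new bond to C6, the calculation has -0.40 e on N7 at the reactant end of the path and -0.29 e on N7 at the transition state. As for the course of the path, the path runs in one stage, and along the path C9-C4 and N7-C6 change together.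

How far have the bonds come at the saddle point? C9-C4 stands at 23% of its change in bond order at the transition state, and N7-C6 stands at 27% of its change in bond order. On average the two forming bonds stand at 25% of their change in bond order. The blind forecast that the transition state would be early holds: this is an early transition state.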